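Which bonds must form and break in `C[N+:1](=[NH:3])[NH-:5].[CH2:4]=[CH2:7]>>C[N:1]1[NH:3][CH2:4][CH2:7][NH:5]1`, and what barrier does the step carry?

As drawn, from left to right, this step is a 1,3-dipolar cycloaddition of an azimine to an alkene.

N3-C4 and N5-C7 must form, and no bond breaks outright. N3-N1 drops to a single bond, and C4-C7 drops to a single bond. The azimine is a chain of three nitrogens, N3, N1 and N5. N1, in the middle, carries a methyl group and the formal positive charge. N3 and N5 each carry one hydrogen, and N5 carries the formal negative charge. The alkene is ethene, whose C4 and C7 are two methylene ends, each with no substituent. The product is a neutral five-membered ring, running N1, N3, C4, C7, N5, in which both formal charges are gone.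

The structures are the gas-phase ones throughout, and a solvent model is laid on them in single-point calculations; all barriers rest on electronic energies from B3LYP-D3(BJ)/def2-SVP; a barrier is counted from the separated molecules. This step's barrier is 10.7 kcal/mol in the gas phase and 11.8 kcal/mol in a conductor-like polarizable continuum model of toluene: the change of medium shifts the barrier by +1.1 kcal/mol. Among the steps counted for the class, 203 in all, this change of medium moves the barrier by +2.3 kcal/mol in the median; +1.0 kcal/mol to +3.5 kcal/mol covers eight of ten steps; this step, itself counted, lies within that span. Turning to a further step of this class, add 2.3 kcal/mol to the value in the gas phase, and the result estimates that step's barrier in the conductor-like model of toluene, in most cases within 1.3 kcal/mol, the farthest that the span runs from its median; the margin is on the shift alone, not on how true the continuum model is; more than half of the median shift is margin here (1.3 kcal/mol of 2.3 kcal/mol): the direction carries to a further step, the size much less so. Carried out on this step, the rule gives 10.7 kcal/mol plus 2.3 kcal/mol, that is 13.0 kcal/mol; in the conductor-like model of toluene the calculation finds 11.8 kcal/mol, so that 1.2 kcal/mol lies between the two, inside the margin; had nothing been added, only 1.1 kcal/mol would lie between the two: this step is served better without the rule.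

How often such an estimate holds was counted on some computed cases of the class; for further cases it may hold less often.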